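Let us begin with the groups at the reacting atoms, and here is the step you will read them from: `C[C:9]#[N+:6][N-:7]/[CH:3]=[N:8]/c1ccccc1>>C[c:9]1[n:6][n:7][cH:3][n:8]1-c1ccccc1`. The step drawn here, read from left to right, is a ring closure of an N-imidoyl nitrile imine to a 4H-1,2,4-triazole.

What sits where in the reactant? C9, at one end of an open chain of five atoms, carries a methyl group and is joined to N6 by a triple bond. N6 bears the formal positive charge, and its neighbour N7 bears the formal negative charge. N7 is bonded to C3, which carries one hydrogen and a double bond to N8. N8, at the other end of the chain, carries the phenyl group. Which bond must form? One bond is new: C9-N8, joining the two ends of the chain. And the bonds between them? C9-N6 goes from a triple to a double bond, C3-N8 drops to a single bond, and N7-C3 rises to a double bond. What do you have in the product? You have a new five-membered ring with no formal charges, in which N8 now bears three single bonds to carbon.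

Counted from the reactant at its lowest located minimum: electronic energies, gas phase, geometries from B3LYP-D3(BJ)/def2-SVP throughout. -1.5 kcal/mol: by so much this step's barrier moves from B3LYP-D3(BJ)/def2-SVP, 6.0 kcal/mol, to ωB97M-V/def2-TZVP, 4.5 kcal/mol. In its class the 65 steps computed alike have a median move of -1.1 kcal/mol; eight of ten of those steps lie between -1.8 kcal/mol and -0.8 kcal/mol: this step lies inside that span. The ωB97M-V/def2-TZVP barrier of a next step computed alike is estimated from its B3LYP-D3(BJ)/def2-SVP barrier by adding the class's median, and 0.7 kcal/mol is the allowance: the sum lay that near in eight of ten or more of the steps counted. If nothing is added, this step's barrier at B3LYP-D3(BJ)/def2-SVP is 1.5 kcal/mol off the one at ωB97M-V/def2-TZVP; the median puts the sum at 4.9 kcal/mol, a distance of 0.4 kcal/mol: within the allowance. This step is one of the 65 steps counted.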